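Take the reaction as drawn, `[CH:9]#[N+:4][CH2-:3].CO[C:5]#[C:2]C>>CO[C:5]1=[C:2](C)[CH:9]=[N:4][CH2:3]1`, and look at what sits on each reacting atom. Start with the three-atom partner, `[CH:9]#[N+:4][CH2-:3]`. Its chain runs C9, N4, C3. C9 carries one hydrogen and is joined to N4 by a triple bond. N4 bears a formal positive charge, and its other neighbour, C3, is a methylene end with a formal negative charge. What about the second partner, `C[C:2]#[C:5]OC`? It is an alkyne whose two carbons carry different groups: C5 has a methoxy group, bound through oxygen, and C2 has a methyl group. Neither carbon of the triple bond bears a hydrogen.

Where do you see the new bonds? Read them off the product, `CO[C:5]1=[C:2](C)[CH:9]=[N:4][CH2:3]1`. You find C9 bonded to C2, and C3 bonded to C5. The carbon with the methyl group ends up beside C9, and the carbon with the methoxy group ends up beside C3. Walk round the product and you pass C5, C2, C9, N4 and C3, then come back to C5: a five-membered ring, with N4 as its one nitrogen.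

What has become of the multiple bonds? C2-C5, a triple bond in the alkyne, is a double bond in the ring, and the methoxy and methyl groups stay on its two carbons. C9 keeps its hydrogen and is doubly bonded to N4. C3 is now a ring methylene group, and the product is drawn with no formal charges. Both new bonds, C9-C2 and C3-C5, belong to the same step, and you have one saddle point between the complex of the partners and the product. How high is the barrier on that path?

No structure was relaxed in a solvent: each number there rests on single points at the gas-phase geometries and is set against the gas phase; energies are electronic, at B3LYP-D3(BJ)/def2-SVP, the barrier counted from the complex of the two partners; 0.5 kcal/mol or less counts as about the same. For this step the calculation gives a barrier of 13.5 kcal/mol in the gas phase. In the conductor-like model acetonitrile raises the barrier by 1.3 kcal/mol and toluene raises it by 0.7 kcal/mol. In SMD acetonitrile raises the barrier by 0.8 kcal/mol and toluene raises it by 0.2 kcal/mol: the second counts as about the same as in the gas phase. Which of the two continuum models is used, the conductor-like one or SMD, moves the barrier by no more than 0.5 kcal/mol for either solvent. The charges are IAO charges. The labelled atoms are C9, N4 and C3 of the three-atom partner and C2 and C5 of the alkyne: C9-C2 and C3-C5 form between them, and C2-C5 is a triple bond in the alkyne as drawn and a double bond in the product. Signs aside, the labelled atoms bear 0.13 e less charge at the transition state than at the reactant end of the path. Of every 100 steps computed alike whose labelled atoms bear over 0.10 e less charge, signs aside, at the transition state, acetonitrile in the conductor-like model lowers the barrier in 31, leaves it about the same in 37 and raises it in 32: this step is one of the 32 with the higher barrier; in SMD acetonitrile raises this step's barrier.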